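As drawn, `CC(C)(C)[C:5]#[N+:6][CH2-:3].C[CH:7]=[O:2]>>CC(C)(C)[C:5]1=[N:6][CH2:3][O:2][C@H:7]1C` has a tert-butyl group on C5 and a methyl group on C7. As drawn, from left to right, this step is a 1,3-dipolar cycloaddition of a nitrile ylide to a carbonyl group.

Reading the left side: the first molecule, `CC(C)(C)[C:5]#[N+:6][CH2-:3]`, is the nitrile ylide, a chain C5, N6, C3 with a triple bond between C5 and N6. It is neutral overall, but it carries two formal charges on neighbouring atoms: plus on N6 and minus on C3, the methylene end. The second molecule, `C[CH:7]=[O:2]`, is acetaldehyde, uncharged, and its carbonyl group is the double bond between C7 and O2.

The right side is one molecule, `CC(C)(C)[C:5]1=[N:6][CH2:3][O:2][C@H:7]1C`, a ring of five atoms with one oxygen and one nitrogen in it. Two bonds form. C5-C7 is new and joins the carbon with the tert-butyl group to the carbonyl carbon. C3-O2 is new and joins the methylene end to the carbonyl oxygen. C7-O2 drops to a single bond. The triple bond of the ylide is drawn as a carbon-nitrogen double bond in the ring. No bond is drawn as lost outright, and both formal charges are gone from the product. C7 has no stereo mark in the aldehyde, and in the ring it is drawn as a stereocentre with one configuration.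

Both reaction energies are taken between the separate, relaxed molecules of the two sides, the reactant side's energy being taken off the product side's; the class is one in which two molecules become one; a single level serves throughout, B3LYP-D3(BJ)/def2-SVP in the gas phase, for geometries and harmonic frequencies too. This step's reaction energy: -55.2 kcal/mol in electronic energy, -48.8 kcal/mol with zero-point energy; the correction is +6.4 kcal/mol. Zero-point energy is what vibrations hold even at absolute zero; where two molecules join, part of their translation and rotation turns into new vibrations, which add to the product side's zero-point energy. Whatever the class, over 22,029 computed steps in which two molecules become one, the largest with 28 non-hydrogen atoms, the corrections centre on a median of +4.5 kcal/mol, with four in five between +3.4 kcal/mol and +5.6 kcal/mol; a step of an unknown class can go by this: add 4.5 kcal/mol to its electronic reaction energy, give or take 1.1 kcal/mol. That margin comes from the classes counted, most of them cycloadditions, and holds less often outside them. In this one class 51 steps are counted: median correction +6.0 kcal/mol, four fifths of them between +5.6 kcal/mol and +6.6 kcal/mol; this step's own correction lies inside that range. For a further step of the class: add 6.0 kcal/mol to its electronic reaction energy to obtain the one with zero-point energy; margin 0.6 kcal/mol, as far as that range reaches from the median; the margins told here describe the correction's spread, not the reaction energy's accuracy. For this step the coarser estimate is -50.7 kcal/mol, the computed value -48.8 kcal/mol: 1.9 kcal/mol away, outside the coarser rule's margin of 1.1 kcal/mol. The class's rule yields -55.2 kcal/mol plus 6.0 kcal/mol, that is -49.2 kcal/mol, and leaves 0.4 kcal/mol to the computed -48.8 kcal/mol: inside the class's margin of 0.6 kcal/mol; on this step the class's rule is the closer of the two.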